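Study notes, starting at the reactant end of the path, where every bond stands as drawn on the left: `CCOC(=O)[C:5]#[N+:9][O-:7].CCN(C)[C:3]#[N:8]>>CCOC(=O)[c:5]1[n:9][o:7][c:3](N(C)CC)[n:8]1`. In the left molecule, C5 carries the ester group and is triply bonded to N9. N9 is bonded to O7, with the formal plus charge on N9 and the formal minus charge on O7. In the right molecule, C3 carries a nitrogen with an ethyl and a methyl group, and C3 is triply bonded to N8.

The step drawn here, read from left to right, is a 1,3-dipolar cycloaddition of a nitrile oxide to a cyano group.

Two bonds form, C5-N8 and O7-C3. The drawn product has a five-membered ring of C5, N9, O7, C3 and N8. The left molecule brings three ring atoms, C5, N9 and O7; the right molecule brings two, C3 and N8. In the ring, N8 lies between C5 and C3, and O7 lies between N9 and C3. The ester group stays on C5, the substituted nitrogen stays on C3, and the product as drawn carries no formal charges.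

Conventions for these notes: here the level is B3LYP-D3(BJ)/def2-SVP in the gas phase, energies are told in electronic energy and a barrier is measured from the complex of the two partners, save where something else is named. Also, by bond order is meant the Wiberg bond order in the IAO basis, by charge the IAO charge.

The two pairs of atoms to watch are C5 with N8 and O7 with C3. 1% of the way along the stretch of the path in which the bonds change, the electronic energy at B3LYP-D3(BJ)/def2-SVP in the gas phase lies 12.5 kcal/mol above the complex of the two partners; C5-N8 measures 2.29 Å (bond order 0.09), O7-C3 measures 2.80 Å (0.04).

Where does the transition state lie? The transition state lies at 22% of the stretch of the path in which the bonds change.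

How high is that saddle point? In the calculation it stands at a barrier of 16.6 kcal/mol above the complex of the two partners, in electronic energy at B3LYP-D3(BJ)/def2-SVP in the gas phase. Beside it goes a barrier of 18.9 kcal/mol above the complex of the two partners, in electronic energy at ωB97M-V/def2-TZVP//B3LYP-D3(BJ)/def2-SVP in the gas phase.

Is this transition state early or late? Early or late is judged here by the bond orders: on average the two forming bonds have come 18% of their way at the transition state (early under 40%, late over 60%), which makes it early; the place on the way, in per cent of the stretch, is a second measure.

Do C5-N8 and O7-C3 change together or one after the other? Along the path C5-N8 changes before O7-C3. For the numbers on this, C5-N8 reaches half of its change at 36% of the stretch of the path in which the bonds change, and O7-C3 reaches half of its change at 71% of that stretch. Along the path the bonds change in one stage.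

Now the same two pairs once more, C5 with N8 and O7 with C3. 50% of the way along the stretch of the path in which the bonds change, the electronic energy at B3LYP-D3(BJ)/def2-SVP in the gas phase lies 0.4 kcal/mol above the complex of the two partners; C5-N8 measures 1.53 Å (bond order 0.92), O7-C3 measures 2.29 Å (0.33).

At 50% of that stretch the path is not yet at its end: the energy there lies 55.2 kcal/mol above the minimum at the product end of the path. The calculation finds a reaction energy of -54.8 kcal/mol between the minima at the two ends of the path, in electronic energy at B3LYP-D3(BJ)/def2-SVP in the gas phase.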